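Which bonds change in the step `CN(C)C(=O)[C@@H:9]1[CH2:2][O:4][C:3]1=O>>CN(C)C(=O)[CH:9]=[C:3]=O.[CH2:2]=[O:4]`, and what does its place in its class say for a further step of that class?

On C9 of the reactant `CN(C)C(=O)[C@@H:9]1[CH2:2][O:4][C:3]1=O` sit one hydrogen and a dimethylamide group, joined through its carbonyl carbon; C2 beside it is a methylene carbon, and C3 carries a carbonyl oxygen. The step drawn here, read from left to right, is a [2+2] cycloreversion of a beta-lactone to a ketene and a carbonyl compound.

The reactant holds a four-membered ring of three carbons and one oxygen. Its ring bonds are C9-C2, C2-O4, O4-C3 and C3-C9. The product side has two molecules: the ketene `CN(C)C(=O)[CH:9]=[C:3]=O` and formaldehyde `[CH2:2]=[O:4]`. C9-C2 breaks and O4-C3 breaks, and no bond forms between atoms that are unconnected in the reactant. C9-C3 rises to a double bond, and C3 then has two double bonds, one to C9 and one to its oxygen. C2-O4 rises to a double bond, the carbonyl group of formaldehyde. C9 is a stereocentre in the reactant as drawn and is none in the ketene.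

All energies are electronic energies in the gas phase; by reaction energy is meant the difference between the separate, relaxed molecules of the two sides; one set of geometries, optimised at B3LYP-D3(BJ)/def2-SVP, serves both levels. At M06-2X/def2-TZVP this step's reaction energy is 33.8 kcal/mol; at ωB97M-V/def2-TZVP it is 34.6 kcal/mol, a shift of +0.8 kcal/mol. In this class, with 167 steps counted, the median shift is +1.6 kcal/mol and eight of ten fall between +1.0 kcal/mol and +2.1 kcal/mol; this step is among those counted and lies under that span. For a further step of this class, add 1.6 kcal/mol to its reaction energy at M06-2X/def2-TZVP to estimate the one at ωB97M-V/def2-TZVP, with a margin of 0.6 kcal/mol, as far as that span reaches from the median; the margin is on the shift between the two levels alone, not on how accurate either level is. On this step: 33.8 kcal/mol plus 1.6 kcal/mol gives 35.4 kcal/mol; the value computed at ωB97M-V/def2-TZVP is 34.6 kcal/mol; the difference, 0.8 kcal/mol, is outside the margin.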